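`CC(=O)/[CH:8]=[N+:1](\C)[CH2-:5].C[CH:3]=[CH2:4]`

Start with what both reactions share. The dipole is `CC(=O)/[CH:8]=[N+:1](\C)[CH2-:5]` in each: N1 sits in the middle, with C8 on one side and C5 on the other. C8 carries an acetyl group and N1 carries a methyl group. The alkene end C4 is a bare methylene in each partner. In `CC(=O)/[CH:8]=[N+:1](\C)[CH2-:5].C[CH:3]=[CH2:4]>>CC(=O)[C@@H:8]1[N:1](C)[CH2:5][C@H:3](C)[CH2:4]1` two bonds form, C8-C4 and C5-C3, and C4-C3 and C8-N1 each drop to a single bond. The same two bonds form in each member. The product `CC(=O)[C@H]1C[C@@H](C)CN1C` has a five-membered ring with one nitrogen in it.

Now the one change. The methyl member uses `[CH2:4]=[CH:3]C`. The allyl member uses `C=CC[CH:3]=[CH2:4]`. The group on C3 is methyl in one and allyl in the other. C3 takes on a new bond, to C5. The change sits directly on a reacting atom. The allyl group also brings a second carbon-carbon double bond, and that one stays intact in `C=CC[C@@H]1C[C@H](C(C)=O)N(C)C1`.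

What does this do to the barrier? Does anything shift at the transition state, at C3 or at the far end of the alkene? I take the energy now. What follows is electronic energy at ωB97M-V/def2-TZVP on geometries from B3LYP-D3(BJ)/def2-SVP in the gas phase, with each barrier counted from the separated molecules, wherever nothing else is named. In the calculation, from the methyl member to the allyl member the barrier in electronic energy above the separated molecules at ωB97M-V/def2-TZVP//B3LYP-D3(BJ)/def2-SVP in the gas phase goes down by 1.3 kcal/mol, from 5.8 kcal/mol to 4.5 kcal/mol.

Next, each transition state. The methyl member's is endo, with methyl as the reference group, and its acetyl carbonyl group is s-cis to the C8-N1 bond. The allyl member's is endo, with allyl as the reference group, and its acetyl carbonyl group is s-cis to the C8-N1 bond.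

I need my terms for the bonds. By bond order is meant the Wiberg bond order in the IAO basis, by charge the IAO charge, at B3LYP-D3(BJ)/def2-SVP. I take C5-C3 now, the bond at the atom with the group. How far has it come in each member? Then C8-C4, at the other end of the alkene: how far has that one come? And what charges sit on C8, C5, C4 and C3? As for the place on the path, the transition state is early in both members. Bond by bond and atom by atom, the two members are about the same in the share of its change in bond order that C8-C4 has made, the share of its change in bond order that C5-C3 has made, the charge on C8, the charge on C5, the charge on C4 and the charge on C3, all at the transition state.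

Where does each member end up? The reaction energy in electronic energy between the separate, relaxed molecules of the two sides at ωB97M-V/def2-TZVP//B3LYP-D3(BJ)/def2-SVP in the gas phase for the methyl member, -60.8 kcal/mol, and that for the allyl member, -60.7 kcal/mol, are about the same.

One further pair of barriers remains. The barrier in electronic energy above the separated molecules at B3LYP-D3(BJ)/def2-SVP in the gas phase for the methyl member, 2.3 kcal/mol, is higher than that for the allyl member, 0.7 kcal/mol.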